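`C1CC1[N+:7](=[CH2:6])[O-:5].C[C:2]([N+](=O)[O-])=[CH2:4]`

Student: When these two molecules join into a ring, what happens to the bonds along the way, and how high is the climb?

Start with the bonds themselves. C6-C2 forms and O5-C4 forms; these are the two new bonds of the product. To see where the labels sit, look at the two partners. One is `C1CC1[N+:7](=[CH2:6])[O-:5]`. Here C6 is a methylene end doubly bonded to N7, N7 bears a formal positive charge and a cyclopropyl group, and O5 is bonded to N7 and bears a formal negative charge. The other partner is `C[C:2]([N+](=O)[O-])=[CH2:4]`. In it C2 bears a methyl group and a nitro group, and C4 is the methylene end of the double bond.

Now the product, `C[C@@:2]1([N+](=O)[O-])[CH2:6][N:7](C2CC2)[O:5][CH2:4]1`. Going round its ring you meet C2, C6, N7, O5 and C4, then C2 again, so the drawn ring has five members. C6-N7 drops to a single bond, and C2-C4 drops to a single bond as well. The cyclopropyl group stays on N7, the methyl and nitro groups stay on C2. At the transition state the reacting atoms form a ring of five atoms, and the calculation has it in the exo shape.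

That leaves the questions the drawings cannot settle. Where on the path does the transition state lie? Do the bond changes come in one stage or in several? How high is the barrier?

Two conventions are needed for the walk along the path. For the energies, the level is B3LYP-D3(BJ)/def2-SVP in the gas phase and the energies are given in electronic energy, unless something else is named; a barrier is counted from the complex of the two partners. For the bonds, by bond order is meant the Wiberg bond order in the IAO basis, by charge the IAO charge.

Begin near the reactant end and look at the two gaps that have to close, one between the carbons C6 and C2 and one between O5 and C4. In the calculation, 4% into the stretch of the path in which the bonds change, the electronic energy at B3LYP-D3(BJ)/def2-SVP in the gas phase stands at 3.3 kcal/mol above the complex of the two partners; C6-C2 is 2.76 Å long (bond order 0.05), O5-C4 is 2.38 Å long (0.11).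

Next, look for the top of the path. According to the computed path, the transition state lies at 53% of the stretch of the path in which the bonds change. As to its character, judged by how far the bond changes have come, the transition state is central. On the question of stages, along the path the bonds change in one stage.

Each new bond also has a marker of its own on the path. For the carbon-carbon bond, C6-C2 is half changed at 63% of the stretch of the path in which the bonds change. For the bond from oxygen, O5-C4 is half changed at 54% of that stretch.

Now go past the top, toward the product end, and look at the same two distances and their bond orders again. There, 76% into the stretch of the path in which the bonds change, the electronic energy at B3LYP-D3(BJ)/def2-SVP in the gas phase stands at 4.6 kcal/mol above the complex of the two partners; C6-C2 is 1.95 Å long (bond order 0.65), O5-C4 is 1.67 Å long (0.77).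

What remains is the height of the climb. The path's own level yields a 12.4 kcal/mol barrier in electronic energy above the complex of the two partners at B3LYP-D3(BJ)/def2-SVP in the gas phase. A second energy evaluation on the same geometries yields a 15.1 kcal/mol barrier in electronic energy above the complex of the two partners at ωB97M-V/def2-TZVP//B3LYP-D3(BJ)/def2-SVP in the gas phase.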